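`[H]/N=C(/C)[N@H+:3]([O-:5])[CH3:7]`

To make C7-O5 and break C7-N3 in `[H]/N=C(/C)[N@H+:3]([O-:5])[CH3:7]>>[H]/N=C(/C)[NH:3][O:5][CH3:7]`, what barrier does the step face, and how far does that barrier depend on the kind of calculation? The steps of one class all share one pattern of changing bonds between the same elements; in this step a carbon-oxygen bond forms and a carbon-nitrogen bond breaks; the members are steps that start from one molecule, taken from a public data set and computed anew. The class takes in which changing bonds share an atom and leaves out all else in a structure; in size the members go up to 10 non-hydrogen atoms.

Let us take the reactant atom by atom. N3 carries four neighbours: a hydrogen, the oxygen O5, the methyl carbon C7 and an unlabelled carbon. That unlabelled carbon bears a second methyl group and a double bond to a nitrogen with its own hydrogen. N3 has a formal positive charge. O5 is bonded to N3 alone and has a formal negative charge. The two charges cancel, and the molecule as a whole is neutral, an open chain with no ring. C7 bears three hydrogens and is the one atom shared by both changing bonds. O5, its partner in the new bond, is directly attached to N3, the atom that C7 leaves. C7-N3 breaks and C7-O5 forms in the same step. In the product, O5 bears C7 and N3, N3 has three neighbours, and neither atom has a formal charge.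

Gas phase, electronic energies, barriers from the minimum at the reactant end of the path; the geometries come from B3LYP-D3(BJ)/def2-SVP. The barrier of this step: 55.7 kcal/mol at B3LYP/def2-SVP; 56.4 kcal/mol at B3LYP-D3(BJ)/def2-SVP; the move, +0.7 kcal/mol. Eight of ten of the 145 steps of its class computed alike show a move between +0.2 kcal/mol and +1.2 kcal/mol, with a median of +0.8 kcal/mol: this step lies inside that span. The barrier at B3LYP-D3(BJ)/def2-SVP of a next step computed alike is estimated by its barrier at B3LYP/def2-SVP with the class's median added, give or take 0.6 kcal/mol: in the class itself that held for eight of ten or more of the steps. With nothing added this step's barrier at B3LYP/def2-SVP lies 0.7 kcal/mol from the one at B3LYP-D3(BJ)/def2-SVP; the class's median brings it to 56.5 kcal/mol, which is 0.1 kcal/mol off: within the allowance. This step is itself among the 145 steps counted.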